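What can the drawings settle by themselves? The isopropyl member reacts as `CC(C)/[CH:2]=[S+:1]/[O-:6].FC(F)(F)[C:3]#[CH:7]>>CC(C)[C@H:2]1[S:1][O:6][C:3](C(F)(F)F)=[CH:7]1`. The other member is the same step with a 4-bromophenyl group in that position: `Brc1ccc(/[CH:2]=[S+:1]/[O-:6])cc1.FC(F)(F)[C:3]#[CH:7]>>FC(F)(F)[C:3]1=[CH:7][C@@H:2](c2ccc(Br)cc2)[S:1][O:6]1`. The partner in both is the alkyne `[CH:7]#[C:3]C(F)(F)F`, where C3 bears the trifluoromethyl group and C7 bears a hydrogen. C2 bears the varied group and is doubly bonded to S1, and S1 carries O6. Two bonds form, C2-C7 and O6-C3, and they close a ring of five atoms: C2, C7, C3, O6 and S1. C2-S1 drops to a single bond, and C3-C7 drops from a triple to a double bond. The one change therefore stands directly on an atom that gains a bond. The isopropyl group puts a branched carbon on C2, and the 4-bromophenyl group puts a ring carbon there, with bromine at the para position.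

What might such a change do? The forecaster reasoned that the trifluoromethyl group would pull electron density from the triple bond. It reasoned that an electron-rich C2 would then help, and it judged the isopropyl group a modest donor. The forecaster argued that the aryl ring would be conjugated with the carbon-sulfur double bond in the starting molecule. It expected that conjugation to be partly lost as C2 turned tetrahedral, at a price the isopropyl member would never have to meet. Branching at C2 should take back part of the isopropyl advantage, but the forecaster judged that the hydrogen on C7 would keep this mild. The forecaster expected the isopropyl member to have the lower barrier, and it also guessed the size of the gap.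

Energies are given in electronic energy at ωB97M-V/def2-TZVP//B3LYP-D3(BJ)/def2-SVP in the gas phase, unless something else is named, and a barrier is counted from the separated molecules. Which member has which barrier? The blind forecast that the isopropyl member would have the lower barrier does not hold: the barrier in electronic energy above the separated molecules at ωB97M-V/def2-TZVP//B3LYP-D3(BJ)/def2-SVP in the gas phase for the isopropyl member, 19.2 kcal/mol, is higher than that for the 4-bromophenyl member, 17.1 kcal/mol. And the distance between the two? The barrier in electronic energy above the separated molecules at ωB97M-V/def2-TZVP//B3LYP-D3(BJ)/def2-SVP in the gas phase of the 4-bromophenyl member lies 2.1 kcal/mol below that of the isopropyl member. The blind forecast of 1.5 kcal/mol for the gap by which the isopropyl member would lie below the other, both barriers taken in electronic energy above the separated molecules at ωB97M-V/def2-TZVP//B3LYP-D3(BJ)/def2-SVP in the gas phase, came out 3.6 kcal/mol too large.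

A barrier alone says nothing about the structure at the saddle point, so what has to be known next? C2 carries the change. The bond to ask about is C2-C7, and then O6-C3: how far has each come, and what charge sits on the atoms at their ends? Bond orders are Wiberg bond orders in the IAO basis and charges are IAO charges, at B3LYP-D3(BJ)/def2-SVP. Side by side at the saddle point, the two members are about the same in the share of its change in bond order that C2-C7 has made, the share of its change in bond order that O6-C3 has made, the charge on C2, the charge on O6, the charge on C7 and the charge on C3, all at the transition state. Where on the path do the two saddle points sit? The transition state is early in both members.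

Where does the step end? The reaction energy in electronic energy between the separate, relaxed molecules of the two sides at ωB97M-V/def2-TZVP//B3LYP-D3(BJ)/def2-SVP in the gas phase for the 4-bromophenyl member, -56.3 kcal/mol, is higher than that for the isopropyl member, -57.6 kcal/mol.

One check remains: what becomes of the two barriers at the level used for the geometries? The barrier in electronic energy above the separated molecules at B3LYP-D3(BJ)/def2-SVP in the gas phase for the isopropyl member, 9.2 kcal/mol, and that for the 4-bromophenyl member, 8.3 kcal/mol, are about the same.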